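`[Rh+2:6]<-1<-2<-3<-4([O:3]C(=[O:2])C)(<-[n:4]5ccccc5-c5cc6c(c(OC)[cH:5]5)nc(cc6)O)<-[c]5([c-]1(C)[c]4(C)[c]3(C)[c]25C)C`

On both sides of this step the ring of methyl-bearing carbons stays on Rh6, the pyridine nitrogen N4 stays on the metal, and the methoxy and hydroxy groups keep their places on the fused aromatic rings. Here is the step: `[Rh+2:6]<-1<-2<-3<-4([O:3]C(=[O:2])C)(<-[n:4]5ccccc5-c5cc6c(c(OC)[cH:5]5)nc(cc6)O)<-[c]5([c-]1(C)[c]4(C)[c]3(C)[c]25C)C>>[Rh+2:6]<-1<-2<-3<-4<-5(<-[O:3]=C([OH:2])C)([c:5]6c(-c7[n:4]1cccc7)cc1c(nc(O)cc1)c6OC)<-[c-]1([c]2([c]3([c]5(C)[c]41C)C)C)C`.

The step is a carbon-hydrogen cleavage at rhodium in which a bound carboxylate takes the hydrogen. In the starting complex Rh6 holds pentamethylcyclopentadienyl and acetate, and N4 holds the arene through its pyridine ring. The source of both energies and geometries is a neural network potential named OrbMol v2. At the start C5 touches Rh6, though no bond is drawn. As drawn, Rh6-C5 and H5-O2 form, and C5-H5 breaks. At the end the acetate has become acetic acid, held on Rh6 through O3, and the arene and pyridine form a ring with the metal through C5 and N4. The complex bears one positive charge, and no counterion was included.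

The forecaster worked from the structures, the kind of step and a remark on the starting form, and had no number. It took the cationic metal, enriched by the methylated ring, as a firm holder of C5, and it saw N4 anchoring the arene while the free acetate oxygen O2 pointed at H5, which left mainly the proton shift to pay for. It reckoned that the methoxy group beside C5 crowded the metal and had to turn out of the arene plane, which added to the climb, while that group's pull and the electron-poor fused ring made H5 a little more acidic. It judged that the new metal-carbon and oxygen-hydrogen bonds just outweighed the lost acetate hold and the broken carbon-hydrogen bond, with the methoxy crowding trimming the gain, and it settled on a mildly downhill step. It pictured a saddle late in metal-carbon contact, with C5-H5 clearly stretched and the proton roughly shared.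

Now the calculation, starting with the geometry. Rh6-C5 runs from 2.56 Å through 2.19 Å at the top to 2.04 Å. The guess for Rh6-C5 at the saddle point, 2.20 Å, turned out 0.01 Å too long. At the outset C5-H5 is 1.10 Å, at the top 1.31 Å, and H5-O2 is 1.34 Å at the top and 0.99 Å at the finish. The guess for C5-H5 at the transition state, 1.36 Å, turned out 0.05 Å too long. At the top the angle C5-H5-O2 comes to 167°. Rh6-N4 runs from 2.11 Å at the outset to 2.10 Å at the top and to 2.10 Å at the finish, and Rh6-O3 passes from 2.04 Å at the outset to 2.10 Å at the top and to 2.18 Å at the finish. At the top the angle O3-Rh6-C5 comes to 100°, and at the top the angle N4-Rh6-C5 is 77°, at the finish 78°.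

Then the energies. OrbMol v2 was fitted to ωB97M-V/def2-TZVPD; a small network taught at this level on like steps corrected the electronic energies. The barrier counts from the form with one free carboxylate arm, not from the chelate. Counting starts at the first minimum, in gas-phase electronic energy. The calculation shows a 6.0 kcal/mol barrier. The path began from one initial conformer. On the barrier the forecaster offered 9.0 kcal/mol, which is 3.0 kcal/mol too high. The second minimum sits 8.5 kcal/mol below the first. The forecast of -3.0 kcal/mol for end minus start turned out 5.5 kcal/mol too high. From the second minimum the path faces a return barrier of 14.5 kcal/mol. The electronic energies hold no zero-point energy, and a hydrogen moves in this step. The earlier and later steps of the cycle were left out.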